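`[CH:7]#[N+:5][S-:1].O=C/[CH:9]=[CH:2]/c1ccco1`

A formyl group sits on C9 and a furan ring on C2, the two alkene carbons in the reaction `[CH:7]#[N+:5][S-:1].O=C/[CH:9]=[CH:2]/c1ccco1>>O=C[C@H:9]1[S:1][N:5]=[CH:7][C@@H:2]1c1ccco1`. The step drawn here, read from left to right, is a 1,3-dipolar cycloaddition of a nitrile sulfide to an alkene. The nitrile sulfide `[CH:7]#[N+:5][S-:1]` is a chain of three heavy atoms. Its carbon end, C7, bears one hydrogen and is triple-bonded to the central N5, which is singly bonded to S1 at the other end. N5 carries a formal positive charge and S1 a formal negative charge. The alkene `O=C/[CH:9]=[CH:2]/c1ccco1` is an aldehyde: the carbonyl carbon of the formyl group is bonded directly to C9, and each of the two alkene carbons carries one hydrogen. The furan ring, with four carbons and one oxygen, is attached to C2 through the ring carbon next to its oxygen. The alkene is drawn trans, with the formyl group and the furan ring across its double bond. Two bonds form. C7-C2 joins the carbon end of the chain to the alkene carbon with the furan ring, and S1-C9 joins the sulfur end to the alkene carbon with the formyl group. C7-N5 drops to a double bond, and C2-C9 drops to a single bond. The formyl group and the furan ring take part in no bond change as drawn. The product `O=C[C@H:9]1[S:1][N:5]=[CH:7][C@@H:2]1c1ccco1` is neutral and holds a new five-membered ring of sulfur, nitrogen and three carbons, with a carbon-nitrogen double bond in the ring. C2 and C9 are now stereocentres, each drawn with a defined configuration. Electronic energies in the gas phase, barriers from the separated molecules; both levels on geometries from B3LYP-D3(BJ)/def2-SVP. At B3LYP-D3(BJ)/def2-SVP this step's barrier is 3.0 kcal/mol, at ωB97M-V/def2-TZVP 7.1 kcal/mol: a move by +4.1 kcal/mol. The 462 steps of its class computed alike show +5.1 kcal/mol in the median for that change, eight of ten between +4.1 kcal/mol and +6.2 kcal/mol: this step lies at the lower edge of that span. For a next step of this class computed alike: add the class's median to the barrier at B3LYP-D3(BJ)/def2-SVP and allow for 1.1 kcal/mol: in eight of ten or more of these steps the sum lay that near the barrier at ωB97M-V/def2-TZVP. This step's own sum, 8.1 kcal/mol, misses its barrier at ωB97M-V/def2-TZVP by 1.0 kcal/mol: within the allowance; without the median added the miss is 4.1 kcal/mol; this step is itself among the 462 steps counted.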